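In `FC(F)(F)[C@@H:9]1[CH:3]=[CH:2][O:4]1>>FC(F)(F)/[CH:9]=[CH:3]\[CH:2]=[O:4]` the one substituent beyond hydrogen is a trifluoromethyl group, and it sits directly on C9, one of the carbons that react. As drawn, from left to right, this step is a four-electron ring opening of a 2H-oxete.

The ring has four atoms: going round, they are O4, C2, C3 and C9. A carbon-carbon double bond joins C2 and C3. O4 carries no group of its own and is bonded to C2 on one side and to C9 on the other. C2 bears O4 and one hydrogen, while C3 bears one hydrogen and nothing else beyond its two ring neighbours, so neither alkene carbon has a substituent other than hydrogen and the ring oxygen. C9 is the one saturated ring carbon. Besides its ring bonds to C3 and O4, it bears a hydrogen and the trifluoromethyl group, and it is the one stereocentre, drawn as a single enantiomer. Nothing in the molecule has a formal charge.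

Both sides of the arrow have the same atoms, so the two molecules are isomers, and each of the three hydrogens stays on its carbon. One bond breaks, O4-C9, and that opens the ring. No connection appears between two atoms that were apart. C2-C3 drops to a single bond, O4-C2 rises to a double bond, and C3-C9 rises to a double bond. None of the bonds inside the trifluoromethyl group changes. What comes out, `[O:4]=[CH:2]/[CH:3]=[CH:9]\C(F)(F)F`, is an open chain with an aldehyde at C2 and no stereocentre, and its new alkene is drawn cis, with the trifluoromethyl group and C2 on the same side.

Barriers from the reactant at its lowest located minimum, in electronic energy, in the gas phase, on geometries optimised at B3LYP-D3(BJ)/def2-SVP. From B3LYP/def2-SVP to B3LYP-D3(BJ)/def2-SVP this step's barrier goes from 30.4 kcal/mol to 29.9 kcal/mol: by -0.5 kcal/mol. In its class, 206 steps computed alike, the same change comes to -0.5 kcal/mol in the median and to between -0.9 kcal/mol and 0.0 kcal/mol in eight of ten: this step lies inside that span. The class's median move, -0.5 kcal/mol, is small: what counts on a next step of this class computed alike is the allowance: the barrier at B3LYP/def2-SVP with the median added came within 0.5 kcal/mol of the barrier at B3LYP-D3(BJ)/def2-SVP in eight of ten or more of these steps. For this step the sum is 29.9 kcal/mol and the barrier at B3LYP-D3(BJ)/def2-SVP 29.9 kcal/mol: 0.0 kcal/mol apart, within the allowance.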